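In the chlorofuran `Cl[c:6]1o[cH:2][cH:5][cH:1]1` the ring oxygen is bonded to both C6 and C2; C6 also bears the chlorine, while C2 bears a hydrogen. In the second molecule, `O=C[C:3](F)=[CH2:9]`, C3 carries both the fluorine and the formyl group, and C9 is the methylene end of the carbon-carbon double bond. The chain C6, C1, C5, C2 is the diene, with C6 and C2 as its ends, and C3 and C9 are the two ends of the dienophile. Two new bonds must join these ends, and they can be paired in two ways. On the meta paths C6-C9 forms and C2-C3 forms, which bonds the chlorine-bearing carbon to the methylene carbon. On the ortho paths C6-C3 forms and C2-C9 forms, which bonds the chlorine-bearing carbon to the carbon with the fluorine and the formyl group. On all four paths C9-C3 drops to a single bond, C6-C1 and C5-C2 each drop to a single bond, and C1-C5 rises to a double bond. Each pairing comes in an exo and an endo form, both with the formyl carbonyl s-cis to the dienophile's reacting double bond at the transition state, where the reacting atoms form a ring of six atoms. The exo meta path ends at `O=C[C@]1(F)C[C@@]2(Cl)C=C[C@@H]1O2`, the endo meta path at `O=C[C@@]1(F)C[C@@]2(Cl)C=C[C@@H]1O2`, the exo ortho path at `O=C[C@]1(F)C[C@H]2C=C[C@]1(Cl)O2` and the endo ortho path at `O=C[C@@]1(F)C[C@H]2C=C[C@]1(Cl)O2`.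

The forecaster reasoned that the ring oxygen would feed electron density into the diene and that the unsubstituted end C2 would carry the largest share of the reactive density. The forecaster judged that the formyl group on C3 would make the remote carbon C9 the more electrophilic end. The matched pairing should therefore be C2 with C9 and C6 with C3, the ortho pattern. The forecaster argued that the meta pairing would lose this match and that both meta paths would have the higher barriers. The forecaster reasoned that the endo form would let the formyl group sit over the ring and gain orbital contact. The exo form should gain little from the fluorine over the ring and should lie slightly above the endo form in each pairing. The gap between the pairings should exceed the gap between endo and exo.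

Barriers are counted from the separated molecules; unless something else is named they are given in electronic energy, in the gas phase, at ωB97M-V/def2-TZVP//B3LYP-D3(BJ)/def2-SVP. The blind forecast that the barriers would rise in the order the endo ortho path, the exo ortho path, the endo meta path and the exo meta path stays open: the calculation does not settle it: in rising order of the barrier in electronic energy above the separated molecules at ωB97M-V/def2-TZVP//B3LYP-D3(BJ)/def2-SVP in the gas phase: the exo meta path, 18.8 kcal/mol, and the endo meta path, 19.1 kcal/mol, and the endo ortho path, 19.1 kcal/mol, and the exo ortho path, 19.6 kcal/mol, about the same.

The bond orders are of Wiberg's kind, in the IAO basis and the charges are IAO charges, at B3LYP-D3(BJ)/def2-SVP. The transition state is central in all four paths. The meta saddle points show 1.92 Å for C6-C9 and 2.44 Å for C2-C3 at the transition state of the exo meta path, and 1.93 Å for C6-C9 and 2.41 Å for C2-C3 at the transition state of the endo meta path. The ortho saddle points show 2.61 Å for C6-C3 and 1.86 Å for C2-C9 at the transition state of the exo ortho path, and 2.58 Å for C6-C3 and 1.86 Å for C2-C9 at the transition state of the endo ortho path.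

Now the two pairings set against each other. Across them, the barrier in electronic energy above the separated molecules at ωB97M-V/def2-TZVP//B3LYP-D3(BJ)/def2-SVP in the gas phase of the endo ortho path and that of the exo meta path lie 0.3 kcal/mol apart, which counts as about the same. The exo meta path and the endo ortho path lie too close to name a winner. All four paths span a range of 0.8 kcal/mol between the lowest and the highest value of the barrier in electronic energy above the separated molecules at ωB97M-V/def2-TZVP//B3LYP-D3(BJ)/def2-SVP in the gas phase in the series.

Which of the two new bonds has come further at each saddle point? At the transition state of the exo meta path, C2-C3 is less advanced than C6-C9, and at the transition state of the endo meta path, C2-C3 is less advanced than C6-C9. C2-C9 is further along than C6-C3 at the transition state of the exo ortho path, and C2-C9 is further along than C6-C3 at the transition state of the endo ortho path.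

Charges on the reacting carbons come next, one path from each pairing. The diene ends carry 0.18 e on C6 at the transition state of the exo meta path and 0.05 e on C2. The dienophile ends carry 0.20 e on C3 and -0.29 e on C9. The diene ends of the other pairing carry 0.16 e on C6 at the transition state of the endo ortho path and 0.07 e on C2. Its dienophile ends carry 0.19 e on C3 and -0.28 e on C9.

Now the products. In rising order of the reaction energy in electronic energy between the separate, relaxed molecules of the two sides at ωB97M-V/def2-TZVP//B3LYP-D3(BJ)/def2-SVP in the gas phase: the exo meta path, -16.5 kcal/mol, and the endo meta path, -16.4 kcal/mol, and the exo ortho path, -16.2 kcal/mol, and the endo ortho path, -15.6 kcal/mol, about the same.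

A second set of barriers comes from the functional used for the geometries. The exo meta path has a 13.7 kcal/mol barrier in electronic energy above the separated molecules at B3LYP-D3(BJ)/def2-SVP in the gas phase on the exo meta path. The endo meta path has a 14.6 kcal/mol barrier in electronic energy above the separated molecules at B3LYP-D3(BJ)/def2-SVP in the gas phase on the endo meta path. The exo ortho path has a 13.1 kcal/mol barrier in electronic energy above the separated molecules at B3LYP-D3(BJ)/def2-SVP in the gas phase on the exo ortho path. The endo ortho path has a 13.1 kcal/mol barrier in electronic energy above the separated molecules at B3LYP-D3(BJ)/def2-SVP in the gas phase on the endo ortho path.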